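Question: how high is the barrier for the splitting of `N[CH:5]1[CH2:4][O:9][CH:1]1N` into `N/C=C\N` and `C=O`, and by how much does that number move from one level of theory to another?

Two bonds of the reactant have to go: C5-C4 breaks and C1-O9 breaks. The drawn structures show what takes their place. C1-C5, a single bond in `N[CH:1]1[O:9][CH2:4][CH:5]1N`, rises to a double bond in `N/[CH:1]=[CH:5]\N`. C4-O9, likewise single in the reactant, rises to a double bond in `[O:9]=[CH2:4]`. C1 and C5 each carry an amino group and keep it throughout, while C4 is a methylene carbon that leaves with O9. At the saddle point the reacting atoms C1, O9, C4 and C5 form a ring of four atoms.

The saddle point and the minima on both sides of it were optimised at B3LYP-D3(BJ)/def2-SVP. Every other level enters as a single point on those structures. What remains open is a matter of energies. How high is the barrier at the level of the geometries? What does the dispersion term do to it? What does the other functional with its own basis set give for the barrier and for the reaction energy?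

A convention comes before the numbers: energies are given in electronic energy at B3LYP-D3(BJ)/def2-SVP in the gas phase, unless something else is named, and a barrier is counted from the minimum at the reactant end of the path.

For the climb from the reactant minimum to the saddle point the calculation gives a barrier of 38.5 kcal/mol in electronic energy above the minimum at the reactant end of the path at B3LYP-D3(BJ)/def2-SVP in the gas phase. For the step from end to end it gives a reaction energy of 8.5 kcal/mol in electronic energy between the minima at the two ends of the path at B3LYP-D3(BJ)/def2-SVP in the gas phase.

The next level has the same functional and the same basis set, with the dispersion term taken away. There the calculation gives a barrier of 38.9 kcal/mol in electronic energy above the minimum at the reactant end of the path at B3LYP/def2-SVP//B3LYP-D3(BJ)/def2-SVP in the gas phase. The calculation finds that at B3LYP-D3(BJ)/def2-SVP, in electronic energy, the D3(BJ) dispersion term moves the barrier, counted from the minimum at the reactant end of the path, by 0.4 kcal/mol, which counts as about the same. The accompanying energy of the step is a reaction energy of 8.1 kcal/mol in electronic energy between the minima at the two ends of the path at B3LYP/def2-SVP//B3LYP-D3(BJ)/def2-SVP in the gas phase.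

Then comes the other functional. Here the calculation gives a barrier of 41.3 kcal/mol in electronic energy above the minimum at the reactant end of the path at ωB97M-V/def2-TZVP//B3LYP-D3(BJ)/def2-SVP in the gas phase, and for the step a reaction energy of 11.7 kcal/mol in electronic energy between the minima at the two ends of the path at ωB97M-V/def2-TZVP//B3LYP-D3(BJ)/def2-SVP in the gas phase. According to the calculation, going from B3LYP-D3(BJ)/def2-SVP to ωB97M-V/def2-TZVP//B3LYP-D3(BJ)/def2-SVP, in electronic energy in the gas phase, raises the barrier, counted from the minimum at the reactant end of the path, by 2.8 kcal/mol.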